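The bonds that have to be made and broken can be read from the labelled reaction `C=[CH:1][CH:2]=O.C[CH2:8]C>>C[CH:8](C)[CH:2]=O.C=[CH2:1]`. In this step, as in every member of its class, a carbon-carbon bond forms, a carbon-hydrogen bond forms, a carbon-carbon bond breaks and a carbon-hydrogen bond breaks; the members are steps that start from two molecules, all from a public data set and recomputed here. Membership goes by the changing bonds and by which of them share an atom, not by what else the molecules bear; the largest member has 10 non-hydrogen atoms. H8-C1 and C8-C2 form, while C8-H8 and C2-C1 break. One reactant is acrolein, a chain of three carbons in which C1 and C2 are directly bonded. C1 is the inner vinyl carbon: it carries one hydrogen and a double bond to the unlabelled methylene end. C2 is the aldehyde carbon: it carries one hydrogen and a double bond to oxygen. The other reactant is propane, whose reacting atom is the central carbon C8. C8 carries two methyl groups, the hydrogen H8 and one further hydrogen. At the saddle point, the reacting atoms form a ring of four atoms, in the order C1, C2, C8, H8. The products are isobutyraldehyde, in which the aldehyde carbon C2 now bears the isopropyl group through C8, and ethene, in which C1 now bears two hydrogens, the former H8 among them. B3LYP-D3(BJ)/def2-SVP, gas phase, for energies, geometries and harmonic frequencies alike; in this class two molecules meet at the saddle point, and both barriers count from the separated molecules. The zero-point energy is the vibrational energy left at absolute zero; the saddle point's share less the starting point's is added to the electronic barrier. This step's barrier goes from 81.0 kcal/mol in electronic energy to 78.8 kcal/mol with zero-point energy: by -2.2 kcal/mol. Four in five of 85 counted steps of the class show a correction from -2.5 kcal/mol to -0.6 kcal/mol, median -1.5 kcal/mol; this step's correction lies inside that range. On a further step of the class take 1.5 kcal/mol off the electronic barrier and keep a margin of 1.0 kcal/mol: that held in at least four of five counted steps. What the median correction gives here, 79.5 kcal/mol, misses the computed 78.8 kcal/mol by 0.7 kcal/mol: inside the margin.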